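What do you see when you look at the named atoms alone? The first reaction is `C[OH:11].[H]/N=C\[N:9]=[CH2:7]>>[H]/N=C\[N:9]([O:11]C)[CH3:7]`. The second reaction is `C/[N:1]=[N:4]\O.N[CH:10]=[O:12]>>C[N:1]1[O:12][CH:10](N)[N:4]1O`.

Start with methanol on the left of the opening drawing. O11 is its hydroxyl oxygen, bound to a methyl group on one side and to H11 on the other, and H11 is the hydroxyl hydrogen. Its partner is an open chain of four heavy atoms: a nitrogen carrying a hydrogen, a carbon carrying a hydrogen, then N9, then C7. N9 is the inner nitrogen of the chain, with a double bond to C7 and a single bond to the neighbouring carbon, and it carries no hydrogen. C7 is the methylene end of the chain.

Now go to the left of the second drawing. N1 bears a methyl group and is joined by a double bond to N4, and N4 bears a hydroxyl group. The partner of this nitrogen pair is formamide. C10 is its carbonyl carbon, bearing an amino group and a hydrogen, and O12 is its carbonyl oxygen, doubly bound to C10. No atom in either drawing carries a formal charge.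

With the atoms named, you can follow the bonds. Take methanol and its chain again. O11-H11 breaks. C7-H11 forms, and H11 now sits on carbon. N9-O11 forms, and C7-N9 drops to a single bond.

What stands at the end that was not there at the start? N9 now carries three heavy atoms: the neighbouring carbon of the chain, C7 and O11. O11 has become the oxygen of a methoxy group on that nitrogen, with its bond to the methyl carbon untouched. C7 has become a methyl group on the same nitrogen. The carbon-nitrogen double bond at the other end of the chain is drawn unchanged, along with its nitrogen-hydrogen bond, and the product is open, with no ring in it.

Turn to the second reaction. N4-C10 forms, and N1-O12 forms. C10-O12 drops to a single bond, and N4-N1 drops to a single bond. Every pair of atoms bonded at the start is still bonded in the product. Both new bonds run between formamide and the nitrogen pair, and the result is a ring of four atoms: N1, O12, C10 and N4 in that order around it. N1 keeps its methyl group and N4 its hydroxyl group. C10 keeps its amino group and its hydrogen, and it now has four neighbours. O12 has become a ring oxygen between N1 and C10. The product has no double bond left.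

Set the drawings next to each other. Each ends with a new nitrogen-oxygen bond. In the opening drawing the hydrogens sit on the methyl carbon and the hydroxyl oxygen of methanol, and on both nitrogen-bearing ends of the chain. In the second drawing they sit on the methyl group, the hydroxyl oxygen, the amino nitrogen and the carbonyl carbon, and each stays where it is. In the optimised transition state of each reaction the reacting atoms form a ring of four atoms. In the opening drawing that ring holds C7, N9, O11 and H11. In the second reaction it holds N1, N4, C10 and O12.

For the pair as a whole, in the first reaction a hydrogen is among the atoms whose bonds form or break, in the second reaction none is; both start from two molecules and end as one; the two are paired because their electronic barriers lie within 5.0 kcal/mol, their heavy atoms within three, they share no molecule and are not of one class.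

Look once more at the products: one is an open chain with a methoxy group, the other a ring with hydroxyl and amino groups, and the groups around the reacting atoms differ throughout.

All barriers here stand at ωB97M-V/def2-TZVP on geometries from B3LYP-D3(BJ)/def2-SVP in the gas phase; each barrier is counted from the separated molecules. A frequency calculation at B3LYP-D3(BJ)/def2-SVP gives the zero-point and thermal terms; the temperature is 298.15 K.

The first reaction's barrier in kcal/mol: electronic energy 75.9; with zero-point energy 73.7; enthalpy 72.9; free energy (harmonic, 1 atm) 84.9; free energy (low modes after Grimme, 1 M) 83.1.

The barrier of the second reaction, kind by kind, in kcal/mol: 76.1 (electronic energy), 77.6 (with zero-point energy), 76.4 (enthalpy), 90.4 (free energy, harmonic, 1 atm), 88.5 (free energy, low modes after Grimme, 1 M).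

At 298.15 K a move of the standard state from 1 atm to 1 M takes 1.9 kcal/mol (RT ln 24.46) off both free-energy barriers: two molecules become one saddle point in each reaction. The low modes' treatment after Grimme moves the first reaction's barrier by +0.1 and the second's by 0.0 kcal/mol in the last step, apart from the standard state.

In electronic energy the two barriers lie within 1.0 kcal/mol of each other; in free energy (low modes after Grimme, 1 M) the second reaction's is the higher by 5.4 kcal/mol. Step by step, the first reaction's barrier less the second's changes by -3.7 with zero-point energy, by +0.4 on the way to enthalpy, by -2.0 on the way to free energy and by +0.1 kcal/mol in the last step: together -5.2 kcal/mol, from -0.2 kcal/mol in electronic energy to -5.4 kcal/mol in free energy (low modes after Grimme, 1 M); a plus raises the first reaction's barrier against the second's. The largest of the four parts is that of zero-point energy; that step leads in 57 of every 100 pairs of this kind (a hydrogen at the changing bonds in one reaction alone; both from two molecules to one) chosen as this one is, computed alike, in which one step leads at all. With zero-point energy the first reaction's barrier changes by -2.2 and the second reaction's by +1.5 kcal/mol: the lower step is the first reaction's.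

O11-H11 breaks in the methanol of the opening drawing, where it joins the hydroxyl oxygen to the hydroxyl hydrogen.

Counted off the drawings, the first reaction has eight bonds to hydrogen at its start and the second seven. Above 2,500 cm-1 the first reaction has eight modes in the two separate molecules and seven at the saddle point, the second seven and seven; in both the first count equals the number of bonds to hydrogen atoms; in the first reaction one bond to hydrogen breaks, O11-H11, and one such mode is missing at the saddle point; in the second reaction none breaks and none is missing. The modes above 2,500 cm-1 move the first reaction's barrier by -5.4 and the second's by -0.5 kcal/mol: the first reaction's part is the lower; all other modes together move the first's by +3.2 and the second's by +2.0 kcal/mol. In this pair, as in 67 of 100 of its kind, the lower zero-point step is that of the reaction with a hydrogen among the atoms whose bonds form or break; here every pair of the kind is counted, whichever step leads, and only the two zero-point steps are compared. The modes above 2,500 cm-1 are the stretches of the bonds to hydrogen; in the first reaction the hydrogen whose bond breaks has no such stretch at the saddle point, and that stretch's zero-point energy comes off the barrier; all other modes together close again 1.2 kcal/mol of the gap of 4.9 kcal/mol that the modes above 2,500 cm-1 put between the two zero-point steps.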